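Which bonds have to be made and broken in `CC[N+:4](=[CH2:5])[O-:1].c1cc(C[C:2]#[CH:8])co1>>CC[N:4]1[CH2:5][C:2](Cc2ccoc2)=[CH:8][O:1]1`?

As drawn, from left to right, this step is a 1,3-dipolar cycloaddition of a nitrone to an alkyne.

Two bonds have to be made: C5-C2 and O1-C8. The drawing breaks no bond outright. C5-N4 drops to a single bond, and the triple bond C2-C8 becomes a double bond. Now look at what sits at these atoms. In the nitrone, C5 is a methylene end, double-bonded to N4. N4 bears the positive formal charge and an ethyl group, and O1, joined to N4, bears the negative formal charge. In the alkyne, C8 is the terminal carbon and carries a hydrogen. C2 carries a methylene group, and that methylene group is joined to a carbon of a furan ring, one that is not next to the ring oxygen. The substituted alkyne carbon C2 is the one that takes C5, and the terminal carbon C8 takes O1. The product holds a ring of five atoms, in the order N4, C5, C2, C8, O1, and N4 and O1 carry no formal charge there.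

All barriers rest on electronic energies from B3LYP-D3(BJ)/def2-SVP; every structure stays as optimised in the gas phase; a solvent model changes the energy alone; each barrier stands above the separated molecules. For this step a barrier of 8.1 kcal/mol in the gas phase stands beside one of 10.2 kcal/mol in a conductor-like polarizable continuum model of toluene: a change of +2.1 kcal/mol. In the class as counted, 474 steps, the barrier shifts by a median of +2.1 kcal/mol, in eight of ten steps by +1.3 kcal/mol to +2.7 kcal/mol; this step is one of the counted; it lies within that span. As for a further step of this class, to get the barrier in the conductor-like model of toluene, add 2.1 kcal/mol to the one in the gas phase, plus or minus 0.8 kcal/mol, the span's greatest distance from the median; the margin tells how well the one medium's barrier can stand in for the other's, nothing on the continuum model's accuracy. Put to this step, the rule gives 8.1 kcal/mol plus 2.1 kcal/mol, or 10.2 kcal/mol: to the tenth the barrier computed in the conductor-like model of toluene; had nothing been added, 2.1 kcal/mol would lie between the two.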